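`O=[C:5]1[CH:3]=[C:7](C(F)(F)F)[C@@H:6]1Oc1ccccc1>>O=[C:5]=[CH:3]/[C:7](C(F)(F)F)=[CH:6]/Oc1ccccc1`

`C[Si](C)(C)[C@@H:6]1[C:5](=O)[CH:3]=[C:7]1C(F)(F)F>>C[Si](C)(C)/[CH:6]=[C:7](\C(F)(F)F)[CH:3]=[C:5]=O`

Each of the two reactions drawn here, read from left to right, is an electrocyclic ring opening of a cyclobutenone to a vinylketene.

One group differs between the two structures: the phenoxy member carries a phenoxy group on C6, and the trimethylsilyl member carries a trimethylsilyl group on that same carbon. The rest of the drawing is shared. Each starting material is a four-membered carbon ring, running C5, C3, C7, C6 and back to C5. C5 is the ketone carbon. C3 carries a hydrogen and is double-bonded to C7, and C7 bears a trifluoromethyl group. C6 is the ring's one saturated carbon, holding a hydrogen and the changed group. In the phenoxy member, an oxygen links C6 to a phenyl ring; in the trimethylsilyl member, silicon sits directly on C6 and carries three methyl groups.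

In both reactions one bond breaks, C5-C6, and no bond forms. The ring opens at that point. C5-C3 rises to a double bond, C7-C6 rises to a double bond, and C3-C7 drops to a single bond. The changed group stands directly on C6, one end of the breaking bond, and the trifluoromethyl group stands on the neighbouring C7. Both products are open chains. C5 is now the central carbon of a ketene end, double-bonded to its oxygen and to C3, and at the other end of the chain C6 is an alkene carbon holding its hydrogen and the changed group.

No structure is optimised anew for either level: the geometries are those of B3LYP-D3(BJ)/def2-SVP; at 1.0 kcal/mol or less a gap counts as too close to call; the zero of both barriers is the reactant at its lowest located minimum; all barriers here are electronic energies in the gas phase. The phenoxy member's barrier stands at 21.1 kcal/mol and the trimethylsilyl member's at 25.5 kcal/mol at B3LYP-D3(BJ)/def2-SVP; between the two lies a gap of 4.4 kcal/mol, the phenoxy member being the lower. The barriers at ωB97M-V/def2-TZVP are 24.6 kcal/mol for the phenoxy member and 28.9 kcal/mol for the trimethylsilyl member; between the two lies a gap of 4.3 kcal/mol, the phenoxy member being the lower. Between B3LYP-D3(BJ)/def2-SVP and ωB97M-V/def2-TZVP the two barriers move by +3.5 kcal/mol (the phenoxy member) and +3.4 kcal/mol (the trimethylsilyl member): the gap (the trimethylsilyl member's barrier less the phenoxy member's) goes from +4.4 kcal/mol to +4.3 kcal/mol and so moves by 0.1 kcal/mol. Among 350 counted pairs that 307 reactions of the class form, a single barrier moves by a median of 3.1 kcal/mol, the gap of a pair by a median of 0.5 kcal/mol, signs left aside; eight of ten gaps keep within 0.9 kcal/mol; the order that is called at B3LYP-D3(BJ)/def2-SVP, in 237 pairs, stands at ωB97M-V/def2-TZVP in 192, is turned round in none and is too close to call in 45; the count holds this pair too. For a further pair of this class, the gap at ωB97M-V/def2-TZVP is estimated as the gap at B3LYP-D3(BJ)/def2-SVP, plus or minus 0.9 kcal/mol in eight cases of ten; a single barrier is another matter: its median move, 3.1 kcal/mol, is at least twice the gap's, 0.5 kcal/mol; these numbers are on the change of level alone, not on how true either level is. With 0.1 kcal/mol, the move of this pair's gap lies within the 0.9 kcal/mol that eight of ten keep; and the order stands: the lower barrier is the phenoxy member's at B3LYP-D3(BJ)/def2-SVP and at ωB97M-V/def2-TZVP.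

How often such an estimate holds was counted on some computed cases of the class; for further cases it may hold less often.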